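The forecaster thought of the sulfur atom and its weak bond to carbon on seeing the two structures. They are drawn here as one step: `CC1(C)CC(=O)c2c([S@:4]([CH2:6][CH:9]=[CH2:1])=[O:2])ccc(-c3ccccn3)c2C1>>C1c2c(ccc([S:4][O:2][CH2:1][CH:9]=[CH2:6])c2C(CC1(C)C)=O)-c1ncccc1`. The drawing shows a [2,3]-sigmatropic shift of an allyl sulfoxide. In the reactant, S4 bears O2, the aromatic ring and the allyl chain through C6. Between the two drawings C1-O2 forms and C6-S4 breaks, C9-C6 rises to a double bond, and C1-C9 and S4-O2 each drop to a single bond.

The forecaster reasoned that sulfur's change from a formally higher oxidation state to the divalent state should favour an easy shift. It argued that the strong sulfinyl bond would offset this, since that bond would be reduced to a single bond. The forecaster expected the ketone and the pyridyl group to stabilise the sulfur as it gained electron density. That effect should lower the barrier slightly. It thought a favourable contact between sulfur and the ketone oxygen in the reactant might cancel some of that gain. The forecaster concluded with one figure for the barrier from these opposing influences. It pictured the carbon-sulfur bond as strongly stretched at the transition state. The forming carbon-oxygen bond was expected to be long there, and both bonds should be partial.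

The source of both geometries and energies is a neural network potential named OrbMol v2. For the energies, the zero is the reactant-side minimum, in gas-phase electronic energy. Overall, this step has a -2.0 kcal/mol reaction energy between the two end minima. The calculation finds a 24.4 kcal/mol barrier. The blind forecast of 21.0 kcal/mol for the barrier lay 3.4 kcal/mol too low. The path began from a single starting conformer.

Geometry comes next, beginning with the bond that breaks. The reactant has C6-S4 measuring 1.83 Å at the reactant end of the path. The saddle point shows C6-S4 of length 2.38 Å at the transition state. The guess of 2.40 Å for C6-S4 ended up 0.02 Å too long.

Wiberg bond orders are those of GFN2-xTB. For the breaking bond, the saddle point has a C6-S4 bond order of 0.37 in the transition state. The sulfur-oxygen link there shows an S4-O2 bond order of 1.56. Within the allyl chain, the same structure has a C9-C6 bond order of 1.49 and a C1-C9 bond order of 1.43.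

The new bond remains. The product has C1-O2 at 1.44 Å at the path's end. At the saddle point, this bond shows a C1-O2 bond order of 0.37 at the saddle point and C1-O2 measuring 1.97 Å at the saddle. The forecast of 2.10 Å for C1-O2 was 0.13 Å too long. The potential aims to copy ωB97M-V in def2-TZVPD. The energy of the saddle point was lowered by three tenths of a kcal/mol, to agree with DFT on related steps. The sign of the gas-phase reaction energy is no guide to solution, where an allylic sulfoxide is as a rule favoured over its sulfenate, though less so with an electron-poor ring on sulfur.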